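The bonds to make and the bonds to cut down can be read from the drawing: `C1CC1/[CH:9]=[CH:1]/COC/[CH:3]=[CH:5]/[CH:4]=[CH2:8]>>C1CC1[C@@H:9]1[CH2:8][CH:4]=[CH:5][C@H:3]2COC[C@H:1]21`. The step drawn here, read from left to right, is an intramolecular Diels-Alder reaction. The bonds to make are C8-C9 and C3-C1. C8-C4 drops to a single bond, C5-C3 drops to a single bond, and C9-C1 drops to a single bond, while C4-C5 rises to a double bond. No bond is cut outright, and no hydrogen changes its carbon.

The reactant is one open chain carrying a cyclopropyl group at one end. The diene is the run of four carbons C3, C5, C4 and C8: C8 is a terminal methylene, C4 and C5 each carry one hydrogen, and C3 carries one hydrogen and the link to the rest of the chain. The dienophile is the double bond C9-C1. C9 carries one hydrogen and the cyclopropyl group, and C1 carries one hydrogen and the link. That link runs from C1 to C3 through three atoms: a methylene, an ether oxygen and a second methylene. The double bonds C9-C1 and C5-C3 are both drawn trans. The three-membered ring stands outside the list of bonds that change.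

The product is a fused bicycle. Its new six-membered ring is all carbon, with C4-C5 as its one double bond and C8 as a ring methylene. The link and the new bond C3-C1 close a five-membered ring holding the oxygen, and the two rings share C3-C1. C9 keeps its cyclopropyl group, and C9, C3 and C1 are drawn as stereocentres.

B3LYP-D3(BJ)/def2-SVP, gas phase, for energies, geometries and harmonic frequencies alike; in this class one molecule passes through the saddle point, and both barriers count from the reactant at its lowest located minimum. The energy that vibrations keep at absolute zero, the zero-point energy, differs between starting point and saddle point: that difference is added. This reaction's barrier: 23.1 kcal/mol in electronic energy, 24.0 kcal/mol with zero-point energy; the correction is +0.9 kcal/mol. 338 reactions of the class are counted: their median correction is +0.8 kcal/mol, and four of five run from +0.4 kcal/mol to +1.1 kcal/mol. A margin of 0.4 kcal/mol around the electronic barrier plus 0.8 kcal/mol took in at least four in five of these reactions: keep it for a further reaction. This reaction's own sum, 23.9 kcal/mol, misses the computed 24.0 kcal/mol by 0.1 kcal/mol: inside the margin.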